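The drawing names the groups at the reacting atoms: `F[C:2][F:1].COC(=O)C[C:3]#[C:6]c1ccccc1>>COC(=O)C[C:3]1=[C:6](c2ccccc2)[C@:2]1(F)[F:1]`. The step drawn here, read from left to right, is an addition of a singlet carbene to an alkyne (a cyclopropene forms). The carbene partner is difluorocarbene, `F[C:2][F:1]`: its carbon, C2, bears two fluorine atoms, F1 and one without a label, and no other atom. The alkyne partner, `COC(=O)C[C:3]#[C:6]c1ccccc1`, is a methyl ester with a carbon-carbon triple bond in its chain. That triple bond joins C3 and C6, and its two ends carry different groups. C6 bears a phenyl ring directly, bonded through one ring carbon. C3 bears a methylene group, and this methylene links C3 to the carbonyl carbon of the ester group, which ends in a methoxy group. The ester group thus stands one carbon away from C3, whereas the phenyl ring stands on C6 itself. Neither C3 nor C6 carries a hydrogen atom, and C2 carries none either. Two bonds form in this step, C2-C3 and C2-C6, one to each end of the alkyne, and both end at the carbene carbon. C3-C6 is drawn as a triple bond in the alkyne and as a double bond in the product. No bond breaks in the drawing: every atom of the two reactants stands in the product, and the ester group, the methylene group and the phenyl ring are drawn unchanged. The product, `COC(=O)C[C:3]1=[C:6](c2ccccc2)[C:2]1(F)[F:1]`, holds a new three-membered ring of C2, C3 and C6, in which C2 bears its two fluorine atoms, C3 the methylene group and C6 the phenyl ring. On geometries from B3LYP-D3(BJ)/def2-SVP throughout: electronic energies in the gas phase, with barriers from the complex of the two partners. The two molecules first bind to a complex that lies 6.5 kcal/mol below them at B3LYP-D3(BJ)/def2-SVP; the saddle point lies above that complex and 1.9 kcal/mol below the separated molecules: hence the barriers here count from the complex. Keep basis-set superposition in mind: with a double-zeta basis, partners that sit close use each other's basis functions, so the complex and the saddle point both come out a few kcal/mol too low relative to the separated molecules. -0.1 kcal/mol: by so much this step's barrier moves from B3LYP-D3(BJ)/def2-SVP, 4.6 kcal/mol, to B3LYP-D3(BJ)/def2-TZVP, 4.5 kcal/mol. Of its class 111 steps are computed alike: for them that move has a median of +0.6 kcal/mol, and eight of ten lie between 0.0 kcal/mol and +1.1 kcal/mol: this step lies under the lower end of that span. Add the class's median to a barrier at B3LYP-D3(BJ)/def2-SVP: in eight of ten or more of these steps the sum lay within 0.6 kcal/mol of the barrier at B3LYP-D3(BJ)/def2-TZVP; on a next step of the class allow for as much. For this step the sum is 5.2 kcal/mol and the barrier at B3LYP-D3(BJ)/def2-TZVP 4.5 kcal/mol: 0.7 kcal/mol apart, outside the allowance; taken as it is, the barrier at B3LYP-D3(BJ)/def2-SVP misses that at B3LYP-D3(BJ)/def2-TZVP by 0.1 kcal/mol; this step is one of the 111 steps counted.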